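`C/[N:2]=[CH:3]/[CH:5]=[C:1](/C)[O:4][C:7](C)=O>>C[N:2](/[CH:3]=[CH:5]\[C:1](C)=[O:4])[C:7](C)=O`

`C/[N:2]=[C:3](C1OCCO1)/[CH:5]=[C:1](/C)[O:4][C:7](C)=O>>C[N:2](/[C:3](C1OCCO1)=[CH:5]\[C:1](C)=[O:4])[C:7](C)=O`

The two reactions shown share their class: either one, taken from left to right as drawn, is a 1,5-shift of an acyl group from oxygen to nitrogen.

Common to the hydrogen member and the 1,3-dioxolan-2-yl member is the open chain N2, C3, C5, C1, O4, and the acyl carbon C7 with its methyl group. On each left-hand side stands an enol ester that also carries an imine: O4 is bonded to C1 and to C7, and N2 bears a methyl group and C3. On each right-hand side stands a compound with a ketone at C1 and an amide at N2, whose nitrogen now bears C7 in addition to its methyl group and C3.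

The bond changes are the same in both members. N2-C7 forms and O4-C7 breaks. N2-C3 drops to a single bond, and C5-C1 drops to a single bond. C3-C5 rises to a double bond, and C1-O4 rises to a double bond.

One group separates the two reactions. The hydrogen member bears a hydrogen on C3, and the 1,3-dioxolan-2-yl member bears a 1,3-dioxolan-2-yl group there. On each side of each reaction, that group stands directly on C3, an atom of two bonds that change, N2-C3 and C3-C5. It is attached through its ring carbon between the two oxygens. Its ring has five atoms, three carbons and two oxygens.

Neither the kind of energy nor the level changes: each number is an electronic reaction energy at B3LYP-D3(BJ)/def2-SVP; structures are not part of the comparison: reactants and products are the gas-phase ones in both media; right-hand side less left-hand side, taken between the reactant and the product, each at its lowest located minimum: that is either member's reaction energy; lower means further towards the negative; at 1.0 kcal/mol or less apart, two reaction energies are too close to call. The reaction energies in the gas phase are -9.5 kcal/mol (the hydrogen member) and -10.7 kcal/mol (the 1,3-dioxolan-2-yl member); the 1,3-dioxolan-2-yl member's reaction energy is the lower of the two, by 1.2 kcal/mol. In a conductor-like polarizable continuum model of acetonitrile, -11.4 kcal/mol is computed as the reaction energy of the hydrogen member, -13.4 kcal/mol as that of the 1,3-dioxolan-2-yl member; the difference comes to 2.0 kcal/mol, and the lower value belongs to the 1,3-dioxolan-2-yl member. Run the 1,3-dioxolan-2-yl member's reaction forwards and the hydrogen member's backwards, on paper: the energy of that exchange is the 1,3-dioxolan-2-yl member's reaction energy less the hydrogen member's. As the medium changes, the hydrogen member's reaction energy shifts by -1.9 kcal/mol, the 1,3-dioxolan-2-yl member's by -2.7 kcal/mol; that takes the difference from -1.2 kcal/mol to -2.0 kcal/mol: a change of 0.8 kcal/mol. In this class, where 168 pairs of 147 reactions are counted, a pair's difference changes by a median of 1.1 kcal/mol, against 2.0 kcal/mol for a reaction energy alone, both as sizes; in eight pairs out of ten the change is 2.2 kcal/mol or less; of 107 pairs with a lower member in the gas phase, that member is still the lower in the conductor-like model of acetonitrile in 82, the other one in 2, and the call is too close in 23; this pair was itself counted. Looking ahead to the next pair of this class, the difference in the conductor-like model of acetonitrile can be put equal to the one in the gas phase, a rule that is off by 2.2 kcal/mol or less eight times out of ten; the lower member stays the lower in 82 of 107 pairs that can be ranked; for a single reaction energy the median shift is 2.0 kcal/mol, above the difference's 1.1 kcal/mol yet under two times that; what is measured is the change of medium, not the error of the continuum model. In this pair the difference changes by 0.8 kcal/mol, within the rule's 2.2 kcal/mol; and the 1,3-dioxolan-2-yl member keeps the lower reaction energy from the gas phase to the conductor-like model of acetonitrile.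

How often such an estimate holds was counted on some computed cases of the class; for further cases it may hold less often.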